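The forecaster saw two drawn molecules, the list of bonds that change, and the method to be used. It saw no energy, no length and no optimised geometry. Partner A is `[H]/[N:8]=[CH:1]/C`, which bears C1, H1, H8 and N8, and partner B is `[CH2:4]=[C:7](C)C=O`, which bears C4 and C7.

What must happen can be read off the drawings. H1 sits on C1 and H8 on N8, the two atoms of the carbon-nitrogen double bond. C1-H1 breaks and N8-H8 breaks. On the other molecule C7-H1 forms and C4-H8 forms. C7 carries a methyl group and the formyl group, while C4 is the methylene end. The products are `C[C:1]#[N:8]` and `C[CH:7]([CH3:4])C=O`. The reacting atoms C1, H1, C7, C4, H8 and N8 form a ring of six atoms at the transition state.

How high should the barrier be? The forecaster reasoned that H8 is the protic hydrogen and H1 the hydridic one. It reasoned that the enal would rather take a hydride at C4 and a proton at C7, the reverse of the pairing drawn. The forecaster thought that this mismatch should raise the climb. It argued as well that going from an imine to a nitrile should give only a weak push. A barrier above the range of easy pericyclic hydrogen transfers was therefore expected.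

How long should the new bonds be at the saddle point? The forecaster expected both to be roughly midway in their formation. It reasoned that the hydridic H1 would be drawn toward the conjugated carbon C7 (a mistaken premise, as the electrophilic end of the alkene is C4), so that C7-H1 should be the shorter of the two new bonds. With both hydrogens near the midpoint, the forecaster concluded that the transition state would be central.

Now the calculation, beginning with geometry. At C7, the optimised saddle point has C7-H1 at 1.52 Å at the transition state. The forecast of 1.45 Å for C7-H1 is 0.07 Å shorter than the calculated value and counts as a hit.

At the methylene end the structure shows C4-H8 at 1.28 Å. For this second contact, the forecast of 1.50 Å for C4-H8 is 0.22 Å longer than the calculated value. Set side by side, C4-H8 at the transition state, 1.28 Å, is shorter than C7-H1, 1.52 Å. The forecast that C7-H1 would be the shorter new bond does not hold.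

What of the two bonds being given up? The same structure has C1-H1 at 1.26 Å at the transition state and N8-H8 at 1.39 Å.

Next comes the energy, and a convention is needed: unless something else is named, an energy here is an electronic energy at B3LYP-D3(BJ)/def2-SVP in the gas phase, and a barrier is counted from the complex of the two partners. Single points on the same structures give a barrier in electronic energy above the complex of the two partners at M06-2X/def2-TZVP//B3LYP-D3(BJ)/def2-SVP in the gas phase that comes to 39.4 kcal/mol. A second functional yields a barrier in electronic energy above the complex of the two partners at ωB97M-V/def2-TZVP//B3LYP-D3(BJ)/def2-SVP in the gas phase that comes to 40.1 kcal/mol. At the level of the geometry itself the calculation finds a barrier in electronic energy above the complex of the two partners at B3LYP-D3(BJ)/def2-SVP in the gas phase that comes to 32.0 kcal/mol. On that number, the blind forecast of 42.0 kcal/mol for the barrier in electronic energy above the complex of the two partners at B3LYP-D3(BJ)/def2-SVP in the gas phase lies 10.0 kcal/mol over the calculated value.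

How far have the bonds come at the top? A definition is due here: by bond order is meant the Wiberg bond order in the IAO basis, by charge the IAO charge. For the forming bonds, C7-H1 has covered 35% of the way to its product bond order at the transition state, and C4-H8 has covered 57% of the way to its product bond order. For the breaking bonds, C1-H1 has covered 37% of the way to its product bond order, and N8-H8 has covered 59% of the way to its product bond order. On average the four forming and breaking bonds stand at 47% of their change in bond order. As to where the saddle point lies along the path, the blind forecast that the transition state would be central holds: the saddle point is central.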